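Study note on one step, forecast first and calculation second. The forecaster could see the structures, the bonds that change, the level, the medium and what was asked; it could see none of the calculated numbers. The reaction as drawn: `CS[c:8]1o[cH:7][cH:6][cH:4]1.Clc1ccccc1[CH:2]=[O:3]>>CS[C@@:8]12O[C@@H:7]([CH:6]=[CH:4]1)[C@@H:2](c1ccccc1Cl)[O:3]2`. The step drawn here, read from left to right, is a hetero-Diels-Alder reaction of a diene with a heterodienophile. Partner A is `CS[c:8]1[cH:4][cH:6][cH:7]o1`, which bears C4, C6, C7 and C8, and partner B is `[O:3]=[CH:2]c1ccccc1Cl`, which bears C2 and O3.

Reading the drawing: C7 and C8 are the two ends of the carbon stretch C8, C4, C6, C7. Two bonds form, C7-C2 and C8-O3. In the same step C6-C4 rises to a double bond, while C7-C6, C4-C8 and C2-O3 each drop to a single bond. In the product C8 carries the sulfur, the ring oxygen and O3, and C7 carries C2.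

Now the forecaster's line of thought. The forecaster reasoned that the furan ring would be a reluctant diene and that a carbonyl group would be a weak partner for it. It concluded that these two costs should set the height of the barrier. The forecaster expected the sulfur on C8 to feed the ring and to make C7 the nucleophilic end that attacks C2. It reasoned that sulfur would also ease positive charge on C8, so the bond to O3 could trail. The forecaster pictured a short C7-C2 distance at the saddle point and a long C8-O3 distance. The forecaster judged that this mix and a near-thermoneutral reaction should place the transition state in the central region.

Now to the calculation. Energies are given in electronic energy at ωB97M-V/def2-TZVP//B3LYP-D3(BJ)/def2-SVP in the gas phase and a barrier is counted from the separated molecules, unless something else is named. The climb comes out as a barrier of 18.1 kcal/mol at ωB97M-V/def2-TZVP//B3LYP-D3(BJ)/def2-SVP in the gas phase, in electronic energy, above the separated molecules. The blind forecast of 28.0 kcal/mol for the barrier in electronic energy above the separated molecules at ωB97M-V/def2-TZVP//B3LYP-D3(BJ)/def2-SVP in the gas phase turned out 9.9 kcal/mol too high.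

Next, the saddle point itself. The optimised structure is endo, its reacting atoms form a ring of six atoms, and it has a single imaginary frequency of 368i cm-1. The path runs in one stage. The new carbon-carbon bond ends the path with C7-C2 at 1.58 Å at the product end of the path, and the saddle point has C7-C2 at 1.77 Å at the transition state. The forecast of 2.00 Å for C7-C2 turned out 0.23 Å too long. On the oxygen side the path ends with C8-O3 at 1.47 Å at the product end of the path and passes through C8-O3 at 2.05 Å at the transition state. The forecast of 2.60 Å for C8-O3 turned out 0.55 Å too long.

The frontier orbitals of the two partners come next: the gap from the HOMO of partner B to the LUMO of partner A at B3LYP-D3(BJ)/def2-SVP, 6.9 eV, is larger than the gap from the HOMO of partner A to the LUMO of partner B at B3LYP-D3(BJ)/def2-SVP, 3.8 eV. Charge moves between the partners as well. The charges are IAO charges and the bond orders are of Wiberg's kind, in the IAO basis, at B3LYP-D3(BJ)/def2-SVP. Partner A has given up 0.38 e of charge at the transition state, and partner B has taken up 0.38 e of charge at the transition state.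

Inside the ring of partner A the saddle point shows a C6-C4 bond order of 1.67 at the transition state, a C7-C6 bond order of 1.14 and a C4-C8 bond order of 1.18. The old carbonyl link stands at a C2-O3 bond order of 1.27.

How far have the two new bonds come? The saddle point carries a C7-C2 bond order of 0.67 and a C8-O3 bond order of 0.33. C7-C2 has made 73% of its change in bond order, and C8-O3 has made 38% of its change in bond order. On average the two forming bonds stand at 55% of their change in bond order, with a synchronicity of 0.69 at the transition state. The blind forecast that the transition state would be central holds: the saddle point is central.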